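Note to self: read the drawing before anything else. In `FC(F)(F)c1cccc[n:7]1` the ring nitrogen N7 has two ring carbons as neighbours: one carries a trifluoromethyl group, the other a hydrogen. N7 itself carries neither a hydrogen nor a formal charge. In `CC(C)[C:5](=[O:2])[O:1][OH:9]` the carbonyl carbon C5 has an isopropyl group on it, a double bond to O2 and a single bond to O1. O1 is joined to O9, and O9 ends the chain with H9. The whole step as drawn: `FC(F)(F)c1cccc[n:7]1.CC(C)[C:5](=[O:2])[O:1][OH:9]>>FC(F)(F)c1cccc[n+:7]1[O-:9].CC(C)[C:5]([OH:2])=[O:1]`. As drawn, from left to right, this step is an oxidation of a pyridine at nitrogen to its N-oxide by a peracid.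

The right side has two molecules. `[O-:9][n+:7]1ccccc1C(F)(F)F` keeps the six-membered ring and now has O9 on N7, with a formal plus charge on N7 and a formal minus charge on O9, so the molecule is neutral overall. `CC(C)[C:5](=[O:1])[OH:2]` is the carboxylic acid, with the isopropyl group on C5, O1 as its carbonyl oxygen and O2 as its hydroxyl oxygen.

Now the bonds, one at a time. N7-O9 forms, and this is the new bond on the ring. H9-O2 forms as well. O9-O1 breaks, and O9-H9 breaks. Read atom by atom, O9 passes from O1 to N7, and H9 passes from O9 to O2. At the carbonyl carbon, C5-O1 rises to a double bond and C5-O2 drops to a single bond. O9 ends up with a single partner, N7.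

Both levels are run on one set of geometries, from B3LYP-D3(BJ)/def2-SVP; the comparison is of electronic energies in the gas phase; a reaction energy is the difference between the separate, relaxed molecules of the two sides. From B3LYP-D3(BJ)/def2-SVP to ωB97M-V/def2-TZVP this step's reaction energy goes from -22.3 kcal/mol to -17.0 kcal/mol; that is a shift of +5.3 kcal/mol. In this class, with 58 steps counted, the same change of level shifts the reaction energy by +4.1 kcal/mol in the median, by +3.8 kcal/mol to +5.0 kcal/mol in eight of ten; this step, not one of those counted, lies over that span. For a further step of this class, the estimate of the reaction energy at ωB97M-V/def2-TZVP is the value at B3LYP-D3(BJ)/def2-SVP plus 4.1 kcal/mol, usually to within 0.9 kcal/mol, as far as that span reaches from the median; what the margin covers is the shift's spread among the counted steps, not the error of either level. Applied to this step, the rule turns -22.3 kcal/mol into -18.2 kcal/mol (plus 4.1 kcal/mol); at ωB97M-V/def2-TZVP the calculation gives -17.0 kcal/mol, 1.2 kcal/mol away, outside the margin; taken over unchanged, the value at B3LYP-D3(BJ)/def2-SVP would lie 5.3 kcal/mol from the one at ωB97M-V/def2-TZVP.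

How often such an estimate holds was counted on some computed cases of the class; for further cases it may hold less often.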